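`CC=[C:1]=[N:8][CH:6]=[CH2:2]`

One bond has to be made here: C2-C1 forms, joining the terminal methylene carbon C2 of the vinyl group to the central carbon C1 of the cumulated unit. Nothing is broken outright. The other bonds of the chain are redrawn in the same step: C2-C6 drops to a single bond, C6-N8 rises to a double bond, and C1-N8 drops to a single bond. The open chain `CC=[C:1]=[N:8][CH:6]=[CH2:2]` becomes the cyclic imine `C/C=[C:1]1/[N:8]=[CH:6][CH2:2]1`, which keeps its ethylidene group on C1. Written out whole, the step is `CC=[C:1]=[N:8][CH:6]=[CH2:2]>>C/C=[C:1]1/[N:8]=[CH:6][CH2:2]1`. At the saddle point the reacting atoms C1, C2, C6 and N8 form a ring of four atoms.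

A chemist who wants to quote a barrier for this closure has to name a level with it. How high is the climb, and how much does the number depend on the level that is asked? What does the reaction energy look like from one level to the next? Before any energy, the convention: the level is B3LYP-D3(BJ)/def2-SVP in the gas phase and the energies are given in electronic energy, unless something else is named; a barrier is counted from the minimum at the reactant end of the path.

The barriers come in this order of levels: on the geometries optimised at B3LYP-D3(BJ)/def2-SVP, the saddle point's and those of the minima on both sides, the barrier in electronic energy above the minimum at the reactant end of the path in the gas phase comes to 37.6 kcal/mol at B3LYP-D3(BJ)/def2-SVP, 38.2 kcal/mol at B3LYP/def2-SVP, 37.7 kcal/mol at M06-2X/def2-TZVP and 36.0 kcal/mol at ωB97M-V/def2-TZVP.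

Now the reaction energies, taken in the same order. The geometry's own level yields a reaction energy of 0.3 kcal/mol in electronic energy between the minima at the two ends of the path at B3LYP-D3(BJ)/def2-SVP in the gas phase. With the dispersion term left out, the calculation returns a reaction energy of 0.5 kcal/mol in electronic energy between the minima at the two ends of the path at B3LYP/def2-SVP//B3LYP-D3(BJ)/def2-SVP in the gas phase. Next comes a reaction energy of -1.5 kcal/mol in electronic energy between the minima at the two ends of the path at M06-2X/def2-TZVP//B3LYP-D3(BJ)/def2-SVP in the gas phase. The fourth value is a reaction energy of -3.6 kcal/mol in electronic energy between the minima at the two ends of the path at ωB97M-V/def2-TZVP//B3LYP-D3(BJ)/def2-SVP in the gas phase.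

What remains is how each change of level moves the barrier. As for the dispersion term, at B3LYP-D3(BJ)/def2-SVP, in electronic energy, the D3(BJ) dispersion term moves the barrier, counted from the minimum at the reactant end of the path, by 0.6 kcal/mol, which counts as about the same. Then the two single-point levels in turn: in electronic energy in the gas phase, the change from B3LYP-D3(BJ)/def2-SVP to M06-2X/def2-TZVP//B3LYP-D3(BJ)/def2-SVP moves the barrier, counted from the minimum at the reactant end of the path, by 0.1 kcal/mol, which counts as about the same. In electronic energy in the gas phase, the change from B3LYP-D3(BJ)/def2-SVP to ωB97M-V/def2-TZVP//B3LYP-D3(BJ)/def2-SVP lowers the barrier, counted from the minimum at the reactant end of the path, by 1.6 kcal/mol.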